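`CO[c:8]1[cH:3][cH:1]o[cH:5]1.C[N:9]=[O:4]>>CO[C:8]1=[CH:3][C@H:1]2O[C@@H:5]1[O:4][N:9]2C`

`N#C[c:8]1[cH:3][cH:1]o[cH:5]1.C[N:9]=[O:4]>>C[N:9]1[C@H:1]2O[C@H:5]([C:8](C#N)=[CH:3]2)[O:4]1`

Each of the two reactions drawn here, read from left to right, is a hetero-Diels-Alder reaction of a diene with a heterodienophile.

The methoxy member and the cyano member differ in one group: the methoxy group on C8 of the methoxy member is a cyano group in the cyano member. Everything else in the drawings is common to the two, except that the products' ring systems are drawn as mirror images; the hand is arbitrary, as each reaction gives both enantiomers. Each diene is a furan, a five-membered ring of one oxygen and four carbons, in which C1 and C5 are the carbons bonded to the ring oxygen, C3 is bonded to C1, and C8 is bonded to C3 and C5. The heterodienophile in both is nitrosomethane, with a methyl group on N9 and a double bond from N9 to O4. Two bonds form, C1-N9 and C5-O4, and no bond is drawn as breaking. C3-C8 rises to a double bond, while C1-C3, C8-C5 and N9-O4 each drop to a single bond. C8 takes part in neither new bond; it is directly bonded to C5, an end of C5-O4, and C3 stands between it and C1. Each product is a bicycle: a ring of six atoms, C1, C3, C8, C5, O4 and N9, bridged between C1 and C5 by the furan oxygen, with the varied group on C8.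

Gaps of 1.0 kcal/mol or less are left uncalled; the kind of energy and the medium stay the same throughout: electronic energy, in the gas phase; both levels use one set of geometries, optimised at B3LYP-D3(BJ)/def2-SVP; either member's barrier starts from the separated molecules.

The barriers at B3LYP/def2-SVP are 20.0 kcal/mol for the methoxy member and 21.5 kcal/mol for the cyano member: the methoxy member has the lower barrier, by 1.5 kcal/mol.

At B3LYP-D3(BJ)/def2-SVP the calculation gives 14.0 kcal/mol for the methoxy member and 15.6 kcal/mol for the cyano member; between the two lies a gap of 1.6 kcal/mol, the methoxy member being the lower.

With the change of level the methoxy member's barrier moves by -6.0 kcal/mol and the cyano member's by -5.9 kcal/mol: the gap (the cyano member's barrier less the methoxy member's) goes from +1.5 kcal/mol to +1.6 kcal/mol and so moves by 0.1 kcal/mol.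

Taking the counted pairs of the class together, 509 pairs of 516 reactions, a single barrier moves by a median of 7.2 kcal/mol, the gap of a pair by a median of 0.3 kcal/mol, signs left aside; eight of ten gaps stay within 0.8 kcal/mol; where the gap is called at B3LYP/def2-SVP, in 349 pairs, the order holds at B3LYP-D3(BJ)/def2-SVP in 322, turns in 2 and is too close to call in 25; this pair is one of those counted.

Where a further pair of the class comes in, the gap at B3LYP/def2-SVP stands for the gap at B3LYP-D3(BJ)/def2-SVP, give or take 0.8 kcal/mol in eight cases of ten; a barrier by itself moves by 7.2 kcal/mol in the median, at least twice as far as a gap (0.3 kcal/mol); these numbers leave aside how near either level comes to the truth.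

With 0.1 kcal/mol, the move of this pair's gap lies within the allowance of 0.8 kcal/mol; and the order stands: the lower barrier is the methoxy member's at B3LYP/def2-SVP and at B3LYP-D3(BJ)/def2-SVP.

How often such an estimate holds was counted on some computed cases of the class; for further cases it may hold less often.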